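What becomes of each atom when this phenyl-bearing triazine meets the bromoalkyne?

Start from the groups at the reacting atoms, which the drawing gives directly: `c1ccc(-[c:8]2nc[cH:5][n:1][n:3]2)cc1.C[C:2]#[C:4]Br>>C[c:2]1[cH:5]cn[c:8](-c2ccccc2)[c:4]1Br.[N:1]#[N:3]`. In the triazine, `c1ccc(-[c:8]2nc[cH:5][n:1][n:3]2)cc1`, a phenyl ring sits on C8, and C8 stands between N3 and the ring's unlabelled nitrogen. C5 carries one hydrogen and stands between N1 and an unlabelled ring carbon that has a hydrogen of its own. In the alkyne, `C[C:2]#[C:4]Br`, a methyl group sits on C2 and a bromine atom on C4. As drawn, from left to right, this step is a Diels-Alder reaction of a triazine or pyridazine with an alkyne in which dinitrogen leaves in the same kinetic step. From the saddle point the path followed at this level leads down to the aromatic ring and dinitrogen and passes the bicyclic adduct's geometry without stopping at a minimum.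

Now take the drawing molecule by molecule and bond by bond. The left side holds two molecules: the triazine, a ring of three nitrogens and three carbons with the phenyl ring attached, and the alkyne, a chain of three carbons ending in bromine. The right side also holds two molecules: the substituted pyridine `C[c:2]1[cH:5]cn[c:8](-c2ccccc2)[c:4]1Br` and dinitrogen, `[N:1]#[N:3]`. Two bonds form, C8-C4 and C5-C2, each joining a ring carbon of the triazine to a carbon of the alkyne. Two bonds break, C8-N3 and N1-C5. N1 and N3 leave the ring bonded to each other, and N3-N1 is the triple bond of dinitrogen. C4-C2, the triple bond of the alkyne, is a ring bond of the pyridine. The pyridine ring runs from C8 through C4, C2 and C5, then through the unlabelled carbon to the unlabelled nitrogen, and that nitrogen is bonded to C8.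

Both levels are run on one set of geometries, from B3LYP-D3(BJ)/def2-SVP; reaction energies are differences between the separate, relaxed molecules of the two sides; all energies are electronic energies in the gas phase. At B3LYP-D3(BJ)/def2-SVP this step's reaction energy is -96.4 kcal/mol; at ωB97M-V/def2-TZVP it is -100.8 kcal/mol; the shift is -4.4 kcal/mol. In this class, with 156 steps counted, the median shift is -2.1 kcal/mol and eight of ten fall between -3.2 kcal/mol and -1.1 kcal/mol; among those counted, this step lies under that span. Given a further step of the class, the class's rule gives its reaction energy at ωB97M-V/def2-TZVP as the one at B3LYP-D3(BJ)/def2-SVP less 2.1 kcal/mol, allowing 1.1 kcal/mol, that span's farthest reach from its median; such a margin covers the move from one level to the other and says nothing of the error left at the second. On this step: -96.4 kcal/mol less 2.1 kcal/mol gives -98.5 kcal/mol; the calculation at ωB97M-V/def2-TZVP has -100.8 kcal/mol, a gap of 2.3 kcal/mol, outside the margin.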